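A: We start at the reactant end of the path, with the open azide on its pyridine ring, and I propose to write the whole step out at once: `CC(=O)Oc1ccc[n:6][c:5]1[N:2]=[N+:7]=[N-:8]>>CC(=O)Oc1ccc[n:6]2[c:5]1[n:2][n:7][n:8]2`.

B: The step drawn here, read from left to right, is an azide-tetrazole ring closure.

B: Walk me round the left-hand structure. What stands where?

A: The ring is six-membered and holds one ring nitrogen, N6. Its neighbour C5 carries the azide chain through N2, and the chain runs on through N7 to the terminal N8. The other neighbour of C5 is the ring carbon that bears the acetate ester group through its oxygen.

B: Does the ester group appear among the bonds that change?

A: It does not. Its bonds are the same on both sides of the arrow, and so are those of the ring carbons away from C5.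

B: Then which bonds are in play?

A: By bond order is meant the Wiberg bond order in the IAO basis, by charge the IAO charge. One bond is new: N6-N8 forms, joining the end of the chain to the ring nitrogen. Beside it, the calculation has the bond order of C5-N2 going up and that of N7-N8 going down.

B: And the formal charges as drawn?

A: On the left, N7 carries a positive charge and N8 a negative one. On the right both are gone, and the structure holds a five-membered ring fused to the six-membered one.

B: Good. What do we want to learn from the path?

A: I propose these questions. How high is the top of the climb? Where does it lie in the stretch in which the bonds change? How does the product end stand against the reactant end? And does the path run in one stage or in several?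

B: Then we need the ground rules for the energies.

A: Unless something else is named, an energy here is an electronic energy at B3LYP-D3(BJ)/def2-SVP in the gas phase, and a barrier is counted from the minimum at the reactant end of the path.

B: Where do we look in the molecule, and at which atoms?

A: At the distance between the ring nitrogen N6 and the terminal N8. 2% into the stretch of the path in which the bonds change, the electronic energy at B3LYP-D3(BJ)/def2-SVP in the gas phase stands at 13.5 kcal/mol above the minimum at the reactant end of the path; N6-N8 is 2.46 Å long (bond order 0.09).

B: Now the top of the climb. How high does it stand?

A: The calculation puts it at a barrier of 20.4 kcal/mol in electronic energy above the minimum at the reactant end of the path at B3LYP-D3(BJ)/def2-SVP in the gas phase. Right beside it stands a barrier of 19.9 kcal/mol in electronic energy above the minimum at the reactant end of the path at ωB97M-V/def2-TZVP//B3LYP-D3(BJ)/def2-SVP in the gas phase.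

B: And where in the stretch does that top lie?

A: The transition state lies at 49% of the stretch of the path in which the bonds change.

B: Back to the molecule, then. What does the new bond look like right at the neighbouring point of the path?

A: 50% into the stretch of the path in which the bonds change, the electronic energy at B3LYP-D3(BJ)/def2-SVP in the gas phase stands at 20.4 kcal/mol above the minimum at the reactant end of the path; N6-N8 is 1.96 Å long (bond order 0.47). At 50% of that stretch the path is not yet at its end: the energy there lies 18.4 kcal/mol above the minimum at the product end of the path. Next comes a reaction energy in electronic energy between the minima at the two ends of the path at B3LYP-D3(BJ)/def2-SVP in the gas phase that comes to 2.0 kcal/mol.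

B: Where along the stretch does the change in N6-N8 reach its midpoint?

A: N6-N8 reaches half of its change at 61% of the stretch of the path in which the bonds change.

B: How is the transition state to be placed, going by the bond changes?

A: Judged by how far the bond changes have come, the transition state is early.

B: That leaves our last question. How many stages does the path have?

A: The path has a single stage. This step's reaction energy is better taken from ωB97M-V/def2-TZVP, which on the same geometries gives -3.8 kcal/mol. In electronic energy the step is therefore downhill, not uphill.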